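`CC(C)C[C:7](=[O:9])[CH:2]=[C:1]=[O:5].C[C:8]#[CH:3]>>CC(C)C[c:7]1[o:9][c:8](C)[cH:3][c:1](=[O:5])[cH:2]1`

`CC(C)C[C:7](=[O:9])[CH:2]=[C:1]=[O:5].CO[C:8]#[CH:3]>>CO[c:8]1[o:9][c:7](CC(C)C)[cH:2][c:1](=[O:5])[cH:3]1`

The two reactions shown share their class: either one, taken from left to right as drawn, is a [4+2] cycloaddition of an alpha-oxoketene with an alkyne to a 4H-pyran-4-one.

The methyl member and the methoxy member have one left-hand partner in common: the open-chain alpha-oxoketene, in which C7 carries the ketone oxygen O9 and is joined through C2 to the ketene carbon C1, with O5 on C1. The second molecule on the left-hand side is in each case a terminal alkyne, with C3 as the end bearing hydrogen and C8 as the substituted end. The right-hand side of each reaction is a single molecule with a six-membered ring that holds one oxygen atom, and a carbonyl group outside the ring. Two bonds are new there: O9-C8 and C1-C3. These close the ring, which runs O9, C8, C3, C1, C2, C7. No bond is lost outright between the two sides. O9-C7 drops to a single bond, as does C2-C1, and C7-C2 rises to a double bond. C8-C3 is a triple bond on the left-hand side and a double bond on the right-hand side. The one changed group stands on C8: the methyl member has a methyl group there, the methoxy member a methoxy group, attached through its oxygen. On each side that group sits directly on an atom whose bonds change; on the right-hand side this atom is the ring carbon joined to O9 and C3.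

The four numbers rest on the structures optimised in the gas phase; what is compared throughout is the electronic reaction energy at B3LYP-D3(BJ)/def2-SVP; both reaction energies are defined alike: the difference between the separate, relaxed molecules of the two sides, with the left-hand side subtracted; lower means more negative or less positive, and a lower member is named only where the two differ by more than 1.0 kcal/mol.

Taken in the gas phase, the reaction energy is -64.1 kcal/mol in the methyl member's case and -75.0 kcal/mol in the methoxy member's: the methoxy member is lower in reaction energy by 10.9 kcal/mol.

The methyl member has a reaction energy of -63.8 kcal/mol in a conductor-like polarizable continuum model of acetonitrile, the methoxy member one of -75.1 kcal/mol: a difference of 11.3 kcal/mol, and the methoxy member lies lower.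

The difference, the methoxy member's reaction energy less the methyl member's, is what a formal exchange would cost or give: the methoxy member's reaction forwards together with the methyl member's backwards.

From the gas phase to the conductor-like model of acetonitrile, +0.3 kcal/mol is the shift of the methyl member's reaction energy and -0.1 kcal/mol that of the methoxy member's; that takes the difference from -10.9 kcal/mol to -11.3 kcal/mol: a change of 0.4 kcal/mol.

For this class the count runs over 333 pairs, which draw on 229 reactions: the median shift of a reaction energy is 0.9 kcal/mol in size, the median change of a difference 0.4 kcal/mol; eight in ten differences change by 1.1 kcal/mol or less; a lower member can be named in the gas phase in 217 pairs: in the conductor-like model of acetonitrile the same member is lower in 196, the other in 1, and the call is too close in 20; that count includes this pair.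

In the case of one more pair from this class, estimate the difference in the conductor-like model of acetonitrile by the one in the gas phase; eight times out of ten the two lie within 1.1 kcal/mol; the lower member stays the lower in 196 of 217 pairs that can be ranked; the 0.4 kcal/mol of a difference compares with 0.9 kcal/mol for a reaction energy on its own: at least double; what is measured is the change of medium, not the error of the continuum model.

This pair: a change of 0.4 kcal/mol in the difference, within the 1.1 kcal/mol that covers eight pairs in ten; the ranking is the same both times: the methoxy member lies lower in the gas phase and in the conductor-like model of acetonitrile.

How often such an estimate holds was counted on some computed cases of the class; for further cases it may hold less often.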